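The ring to keep in view is the one of five atoms that the reacting atoms make at the saddle point, and its labels come from the reaction as drawn: `C[C:8](C)=[N+:6]=[N-:1].CC(=O)[C:5](C)=[CH2:4]>>CC(=O)[C@:5]1(C)[N:1]=[N:6][C:8](C)(C)[CH2:4]1`. Those five atoms are C8, N6, N1, C5 and C4. The step drawn here, read from left to right, is a 1,3-dipolar cycloaddition of a diazo compound to an alkene.

On the left stands `C[C:8](C)=[N+:6]=[N-:1]`, the diazo compound. Its reacting chain runs C8, N6, N1, with the positive formal charge on N6 and the negative formal charge on the terminal N1. C8 carries two methyl groups and no hydrogen. N1 is bonded to N6 alone.

The alkene is `[CH2:4]=[C:5](C)C(C)=O`, with its double bond between C4 and C5. C4 is a methylene end with two hydrogens. C5 bears a methyl group and an acetyl group, and the carbonyl carbon of that acetyl group is bonded directly to C5. The calculation has the acetyl carbonyl group s-cis to the C4-C5 double bond in the transition state.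

Now the bonds. C8-C4 forms, joining the carbon with the two methyl groups to the methylene end. N1-C5 forms, joining the terminal nitrogen to the carbon with the methyl and acetyl groups. C8-N6 drops to a single bond, and C4-C5 drops to a single bond. N6-N1 is drawn as a double bond on both sides of the arrow. No bond breaks outright.

The product is `CC(=O)[C@@:5]1(C)[CH2:4][C:8](C)(C)[N:6]=[N:1]1`. Its ring has five atoms as drawn and runs C5, N1, N6, C8, C4 and back to C5, with the double bond between the two nitrogens. The formal charges are gone. C5 is a stereocentre bearing N1, C4, the methyl group and the acetyl group. C8 holds its two methyl groups, N6 and C4. C4 is a ring methylene between C5 and C8.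

Energies are electronic, at B3LYP-D3(BJ)/def2-SVP in the gas phase, counted from the complex of the two partners; how far a bond has come means the share made of its change in Wiberg bond order between the path's two ends. This step's barrier is 8.9 kcal/mol and its reaction energy -28.2 kcal/mol. The saddle point has C8-C4 at 2.18 Å (bond order 0.36) and N1-C5 at 2.46 Å (bond order 0.19). The 657 steps of its class, computed alike, have a median of 34% for how far the two forming bonds have come at the saddle point, and eight of ten lie between 27% and 39%; here it is 28% on the mean: this step lies at the lower edge of that span, within a point of its end. Of these steps the half with a reaction energy of -23.3 kcal/mol or under has its saddle points at a median of 32%, the other half at 37%: in this class the bonds have come less far at the saddle points of the more downhill steps; this step is of the more downhill half. Three classes computed alike, in the order of their median reaction energies, each with that median and with the median of how far the bonds have come at its saddle points: an addition of a singlet carbene to an alkyne (a cyclopropene forms), 45 steps: -66.8 kcal/mol, 26%; this step's class, 657 steps: -23.3 kcal/mol, 34%; a retro-Diels-Alder loss of an alkyne from a 7-oxanorbornadiene to a furan, 90 steps: +11.2 kcal/mol, 60%. On a next step of this step's class allow for 7 points to either side of the class's median: eight of ten or more of its steps lie within that; less far the more downhill that next step is. For steps of this kind the more reliable ωB97M-V/def2-TZVP puts the reaction energy about 8 kcal/mol lower than B3LYP-D3(BJ)/def2-SVP does, which would make it about -36 kcal/mol for this step. At ωB97M-V/def2-TZVP the median reaction energy for this step's class would be about -31 kcal/mol in place of -23.3 kcal/mol.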